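Question: how does the four-membered ring of `C[C@@]1(N)O[C@H](O)[C@H]1O` close from `O/C=C/O` and `CC(N)=O`, where on the path does the transition state lie, and how high is it?

Start with the groups on the reacting atoms. In `O/[CH:4]=[CH:7]/O` the two alkene carbons C4 and C7 each carry one hydroxyl group and one hydrogen. In `C[C:6](N)=[O:9]` the carbonyl carbon C6 carries a methyl group and an amino group and is doubly bonded to O9. In the product these four atoms make up an oxetane ring. C6-C4 forms and O9-C7 forms. C7-C4 drops to a single bond, and C6-O9 drops to a single bond. At the transition state the reacting atoms form a ring of four atoms.

What would one expect from the structures alone? The forecaster reasoned that a closure of this kind could not run through a symmetric geometry, so that one new bond should lead. It reasoned that the hydroxyl groups would push electron density into the alkene and make C4 nucleophilic, while the amide carbon would be the electrophilic end of its double bond. The forecaster expected C4 to attack C6 as the opening event, with O9 expected to swing onto C7 only once the carbon-carbon bond was largely built. The forecaster pictured a path in two stages, bond formation and then ring closure, and it expected no minimum between them. The forecaster judged that the transition state would be central, since the leading bond should be advanced there while the second should be scarcely started. For the height, the forecaster argued that the amino group would blunt the carbonyl as an acceptor, that the gas phase would give no help to separated charge, and that the small ring would add its own cost.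

Now the calculation, followed from the reactant end. Two conventions come in here: what follows is electronic energy at B3LYP-D3(BJ)/def2-SVP in the gas phase wherever nothing else is named, with each barrier counted from the complex of the two partners, and by bond order is meant the Wiberg bond order in the IAO basis. On the way up, the thing to look at is the pair of contacts across the forming ring: at 27% of the stretch of the path in which the bonds change the electronic energy at B3LYP-D3(BJ)/def2-SVP in the gas phase is 64.0 kcal/mol above the complex of the two partners, with C6-C4 at 2.15 Å (bond order 0.22), O9-C7 at 2.03 Å (0.19). The top of the path is reached soon afterwards, and on its location the blind forecast that the transition state would be central does not hold: judged by how far the bond changes have come, the transition state is early. The saddle point stands for a barrier in electronic energy above the complex of the two partners at B3LYP-D3(BJ)/def2-SVP in the gas phase that comes to 67.0 kcal/mol. Single-point refinement on the same geometry yields a barrier in electronic energy above the complex of the two partners at ωB97M-V/def2-TZVP//B3LYP-D3(BJ)/def2-SVP in the gas phase that comes to 65.1 kcal/mol. Regarding the height, the blind forecast of 36.0 kcal/mol for the barrier in electronic energy above the complex of the two partners at B3LYP-D3(BJ)/def2-SVP in the gas phase lies 31.0 kcal/mol under the calculated value.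

Beyond the top, the same two contacts are the ones to watch on the way to the ring: at 73% of the stretch of the path in which the bonds change the electronic energy at B3LYP-D3(BJ)/def2-SVP in the gas phase is 43.7 kcal/mol above the complex of the two partners, with C6-C4 at 1.82 Å (bond order 0.77), O9-C7 at 1.69 Å (0.74). Turning to the sequence of the new bonds: the blind forecast that C6-C4 would change before O9-C7 along the path does not hold: along the path C6-C4 and O9-C7 change together. The forecast that the path would run in two stages does not hold: along the path the bonds change in one stage.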